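`CCC[C@H:4]([CH:9]=[CH2:3])[N+:7](C)(C)[O-:8]>>CCC/[CH:4]=[CH:9]\[CH2:3][O:8][N:7](C)C`

`CC(C)[C@@H:4]([CH:9]=[CH2:3])[N+:7](C)(C)[O-:8]>>CC(C)/[CH:4]=[CH:9]\[CH2:3][O:8][N:7](C)C`

As drawn, from left to right, either reaction is a [2,3]-Meisenheimer rearrangement of an allylic amine oxide.

In the propyl member and in the isopropyl member alike, the reacting atoms make up the same framework. N7 carries a positive formal charge, two methyl groups, C4 and O8, and O8 carries a negative formal charge. C4 is a stereocentre bearing one hydrogen, the alkyl group and the vinyl unit, in which C9 is double-bonded to the terminal methylene carbon C3. In both reactions, C3-O8 forms and C4-N7 breaks. In the same step, C3-C9 drops to a single bond and C9-C4 rises to a double bond. O8 stays bonded to N7, which keeps its two methyl groups. The one group that is changed stands directly on C4, an atom whose bond to N7 breaks: a straight propyl chain, attached through its terminal carbon, in the propyl member, and an isopropyl group, attached through its middle carbon, in the isopropyl member. Each product is a neutral, open-chain hydroxylamine ether in which the dimethylamino nitrogen N7 is bonded to O8, O8 to C3, and C3 to the alkene carbon C9. The propyl member's product has an unbranched six-carbon chain running from C3, and the isopropyl member's product has a chain branched at the carbon next to C4.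

No structure is optimised anew for either level: the geometries are those of B3LYP-D3(BJ)/def2-SVP; every barrier below is an electronic energy in the gas phase; a gap is called only where it is larger than 1.0 kcal/mol; a barrier means, for both members, the height above the reactant at its lowest located minimum.

At B3LYP-D3(BJ)/def2-SVP the barrier is 13.6 kcal/mol for the propyl member and 15.0 kcal/mol for the isopropyl member; the gap is 1.4 kcal/mol, and the lower barrier is the propyl member's.

The propyl member comes to a barrier of 24.8 kcal/mol at ωB97M-V/def2-TZVP, the isopropyl member to one of 25.3 kcal/mol: the two lie 0.5 kcal/mol apart, too close to call.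

Going from B3LYP-D3(BJ)/def2-SVP to ωB97M-V/def2-TZVP, the barrier of the propyl member moves by +11.2 kcal/mol, that of the isopropyl member by +10.3 kcal/mol: the gap (the isopropyl member's barrier less the propyl member's) goes from +1.4 kcal/mol to +0.5 kcal/mol and so moves by 0.9 kcal/mol.

With 196 pairs of 103 reactions of this class counted, 10.5 kcal/mol is the median size of a barrier's move and 1.1 kcal/mol that of a gap's; eight of ten gaps move by 2.6 kcal/mol or less; of the 110 pairs with a called gap at B3LYP-D3(BJ)/def2-SVP the order is the same at ωB97M-V/def2-TZVP for 96, the other way round for none and too close to call for 14; this pair is one of those counted.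

Turning to a further pair of the class, take the gap at B3LYP-D3(BJ)/def2-SVP as the estimate of the gap at ωB97M-V/def2-TZVP, usually to within 2.6 kcal/mol; the barriers themselves move at least twice as far: 10.5 kcal/mol in the median against 1.1 kcal/mol; how true either level is lies outside these numbers.

Worked on this pair: a move of 0.9 kcal/mol, within the allowance of 2.6 kcal/mol; and the order that is called at B3LYP-D3(BJ)/def2-SVP cannot be called at ωB97M-V/def2-TZVP.

How often such an estimate holds was counted on some computed cases of the class; for further cases it may hold less often.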